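`CCOC(=O)/[CH:8]=[CH:9]/[CH2:4][B:5]1OCCO1`

Two bonds carry this step, B5-C8 to be made and B5-C4 to be broken, and the reaction as drawn is `CCOC(=O)/[CH:8]=[CH:9]/[CH2:4][B:5]1OCCO1>>CCOC(=O)[C@@H:8]([CH:9]=[CH2:4])[B:5]1OCCO1`. The step drawn here, read from left to right, is a 1,3-borotropic shift of an allylboron compound.

One molecule stands on the left and one on the right, with no second partner drawn on either side. The starting material is an ethyl ester of an unsaturated acid with a boron group at the far end of its carbon chain. Read along the chain, the carbonyl carbon of the ester group is bonded to C8. C8 bears one hydrogen and is joined by a double bond to C9, which also bears one hydrogen. The double bond is drawn trans, with the ester group on C8 and C4 on C9 across from each other. C4 is a methylene carbon between C9 and B5. B5 belongs to a five-membered ring of boron, two oxygens and two carbons, the ring of an ethylene glycol ester. Its three bonds go to those two oxygens and to C4.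

Four bonds change. B5-C8 forms and B5-C4 breaks. C9-C8 drops to a single bond, and C4-C9 rises to a double bond. No hydrogen changes its carbon: C8 and C9 hold one each, and C4 holds two. The ester group stays on C8, and the boron ring is the same on both sides.

What is new in the product is a terminal vinyl group, made of C9 and C4, and a carbon that bears boron and the ester group at once. C8 now holds four different groups: hydrogen, the ester group, B5 and the vinyl group. It is drawn as a stereocentre with one configuration.

Counted from the reactant at its lowest located minimum; in this class one molecule passes through the saddle point; all at B3LYP-D3(BJ)/def2-SVP, geometries and harmonic frequencies too, as an ideal gas at 298.15 K and 1 atm. A Gibbs free energy of activation adds to the electronic barrier the changes in zero-point energy, thermal enthalpy and, times minus the temperature, entropy. 40.4 kcal/mol in electronic energy, 42.1 kcal/mol in free energy: a correction of +1.7 kcal/mol. By itself the entropy term is +3.3 kcal/mol: on one molecule's way to the saddle point, translation and nearly all rotation stay as they were. 131 reactions of the class are counted: their median correction is +2.8 kcal/mol, and four of five run from +1.4 kcal/mol to +4.1 kcal/mol; here it lies inside that range. For a further reaction of the class: its electronic barrier plus 2.8 kcal/mol, margin 1.4 kcal/mol: enough in at least four of five counted reactions. 40.4 kcal/mol plus 2.8 kcal/mol makes 43.2 kcal/mol; computed: 42.1 kcal/mol; the gap, 1.1 kcal/mol, lies inside the margin.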